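The difluoromethyl member: `C1CC1[N+:4](=[CH2:6])[O-:8].FC(F)[C:5]#[CH:3]>>FC(F)[C:5]1=[CH:3][O:8][N:4](C2CC2)[CH2:6]1`. The cyanomethyl member: `C1CC1[N+:4](=[CH2:6])[O-:8].N#CC[C:5]#[CH:3]>>N#CC[C:5]1=[CH:3][O:8][N:4](C2CC2)[CH2:6]1`. The two reactions shown share their class: either one, taken from left to right as drawn, is a 1,3-dipolar cycloaddition of a nitrone to an alkyne.

The single change between the two structures is the group on C5: a difluoromethyl group in the difluoromethyl member, a cyanomethyl group in the cyanomethyl member. On the left-hand side of each reaction stand two molecules: the nitrone, with a positive formal charge on N4, a negative one on O8 and a double bond from N4 to the methylene carbon C6, and the terminal alkyne, with its triple bond between C5 and C3. On the right-hand side stands one molecule without formal charges, whose ring of five atoms is made of C5, C3, O8, N4 and C6, in that order. In both members the right-hand side has two bonds that the left-hand side has not: C6-C5 and O8-C3 form. No link between two atoms is gone from the drawing; C6-N4 drops to a single bond, and C5-C3, triple on the left, is a double bond on the right. The changed group is bonded directly to C5 on each side, an atom whose bonds change: an alkyne carbon on the left, a ring carbon on the right. Its fluorine atoms, or its cyano group, stand one carbon away from C5.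

A reaction energy is, for both members, the difference between the separate, relaxed molecules of the two sides, left-hand side subtracted from right-hand side; the four reaction energies are electronic energies, computed for the gas phase; reaction energies are ranked with their signs, the more negative being the lower, and not ranked at 1.0 kcal/mol or less apart; the structures of reactants and products were optimised once, at B3LYP-D3(BJ)/def2-SVP, and both levels use them. Taken at B3LYP-D3(BJ)/def2-SVP, the reaction energy is -56.4 kcal/mol in the difluoromethyl member's case and -52.5 kcal/mol in the cyanomethyl member's: the difluoromethyl member is lower in reaction energy by 3.9 kcal/mol. At B3LYP-D3(BJ)/def2-TZVP the reaction energy of the difluoromethyl member is -50.0 kcal/mol and that of the cyanomethyl member -46.3 kcal/mol: a difference of 3.7 kcal/mol, and the difluoromethyl member lies lower. The cyanomethyl member's reaction energy less the difluoromethyl member's equals the energy of an exchange on paper, in which the cyanomethyl member's reaction runs forwards and the difluoromethyl member's backwards. Between B3LYP-D3(BJ)/def2-SVP and B3LYP-D3(BJ)/def2-TZVP the shifts in reaction energy are +6.4 kcal/mol for the difluoromethyl member, +6.2 kcal/mol for the cyanomethyl member: the difference goes from +3.9 kcal/mol to +3.7 kcal/mol, a change of 0.2 kcal/mol. From 307 reactions of this class 301 pairs were formed and counted: a reaction energy shifts by 7.6 kcal/mol in the median, a difference by 0.6 kcal/mol (sizes only); eight in ten differences change by 1.0 kcal/mol at most; a lower member is named at B3LYP-D3(BJ)/def2-SVP in 193 pairs; at B3LYP-D3(BJ)/def2-TZVP that member stays lower in 177, gives way in none, and the call is too close in 16; that count includes this pair. If a further pair from the class is to be judged, take the difference as it stands at B3LYP-D3(BJ)/def2-SVP and use that value at B3LYP-D3(BJ)/def2-TZVP: eight pairs out of ten stay within 1.0 kcal/mol; in 177 of the 193 ranked pairs the lower member stays the same; for a single reaction energy the median shift is 7.6 kcal/mol, two times the difference's 0.6 kcal/mol or more; the accuracy of either level is not what these counts test. For this pair the rule is off by 0.2 kcal/mol, a miss within the 1.0 kcal/mol that covers eight pairs in ten; at B3LYP-D3(BJ)/def2-SVP as at B3LYP-D3(BJ)/def2-TZVP, the lower reaction energy belongs to the difluoromethyl member.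

How often such an estimate holds was counted on some computed cases of the class; for further cases it may hold less often.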